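`COC(=O)[C:9]1=[C:3](c2cccc([N+](=O)[O-])c2)[O:5][C:8](=[O:7])[C:4]1=[O:2]`

Read the ring before anything else. It has five atoms. Going round it, they are C9, C3, O5, C8 and C4. C9 bears the ester group, and C3 bears the nitrophenyl ring. O5 is the ring oxygen. C8 sits between O5 and C4 and carries the carbonyl oxygen O7, while C4 carries its own carbonyl oxygen O2, so two carbonyl carbons stand side by side in the ring.

The step as drawn is `COC(=O)[C:9]1=[C:3](c2cccc([N+](=O)[O-])c2)[O:5][C:8](=[O:7])[C:4]1=[O:2]>>COC(=O)[C:9]([C:3](c1cccc([N+](=O)[O-])c1)=[O:5])=[C:4]=[O:2].[C-:8]#[O+:7]`. As drawn, from left to right, this step is a loss of carbon monoxide from a furan-2,3-dione to an alpha-oxoketene. Two ring bonds break, O5-C8 and C8-C4, and C8 leaves with O7 as carbon monoxide. In the open chain, O5-C3 rises to a double bond, C4-C9 rises to a double bond, and C9-C3 drops to a single bond.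

How hard should that be? The forecaster reasoned that two adjacent carbonyls would leave the small ring unstable and that unravelling it should not cost very much. It expected the ester and the new ketone to conjugate with the new carbon-carbon double bond and to lend the saddle point some of that gain. The forecaster assumed that this kind of ring would need moderate heating to lose carbon monoxide, and that this would point to a barrier of matching height. The forecaster argued that two single bonds would be traded for a very strong carbon-oxygen triple bond and a cumulene. It expected the open ketene plus free carbon monoxide to lie mildly uphill of the ring.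

Now the energies. What follows is electronic energy at ωB97M-V/def2-TZVP on geometries from B3LYP-D3(BJ)/def2-SVP in the gas phase wherever nothing else is named, with each barrier counted from the reactant at its lowest located minimum. The calculation arrives at a barrier in electronic energy above the reactant at its lowest located minimum at ωB97M-V/def2-TZVP//B3LYP-D3(BJ)/def2-SVP in the gas phase that comes to 26.1 kcal/mol. The blind forecast of 32.0 kcal/mol for the barrier in electronic energy above the reactant at its lowest located minimum at ωB97M-V/def2-TZVP//B3LYP-D3(BJ)/def2-SVP in the gas phase lies 5.9 kcal/mol over the calculated value.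

Where does the count start? The end of the path is a starting point of its own, and it yields a barrier in electronic energy above the minimum at the reactant end of the path at ωB97M-V/def2-TZVP//B3LYP-D3(BJ)/def2-SVP in the gas phase that comes to 25.8 kcal/mol.

Next come the same geometries at other levels. The barrier in electronic energy above the reactant at its lowest located minimum in the gas phase, always with the saddle point and the minima on both sides as optimised at B3LYP-D3(BJ)/def2-SVP, comes to 29.0 kcal/mol at B3LYP-D3(BJ)/def2-SVP, 24.4 kcal/mol at B3LYP-D3(BJ)/def2-TZVP, 29.5 kcal/mol at M06-2X/6-31G(d), 27.8 kcal/mol at ωB97X-D/6-311+G(d,p) and 26.1 kcal/mol at ωB97M-V/def2-TZVP. Each can be set against the geometry's own level. Set against B3LYP-D3(BJ)/def2-SVP, B3LYP-D3(BJ)/def2-TZVP//B3LYP-D3(BJ)/def2-SVP lowers the barrier, counted from the reactant at its lowest located minimum, by 4.6 kcal/mol, both in electronic energy in the gas phase. The second comparison runs on the same footing. Set against B3LYP-D3(BJ)/def2-SVP, M06-2X/6-31G(d)//B3LYP-D3(BJ)/def2-SVP moves the barrier, counted from the reactant at its lowest located minimum, by 0.5 kcal/mol, which counts as about the same, both in electronic energy in the gas phase. One comparison remains. Set against B3LYP-D3(BJ)/def2-SVP, ωB97X-D/6-311+G(d,p)//B3LYP-D3(BJ)/def2-SVP lowers the barrier, counted from the reactant at its lowest located minimum, by 1.2 kcal/mol, both in electronic energy in the gas phase.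

That leaves where the step leads. The path ends with a reaction energy in electronic energy between the minima at the two ends of the path at ωB97M-V/def2-TZVP//B3LYP-D3(BJ)/def2-SVP in the gas phase that comes to 7.3 kcal/mol. The same two ends show a reaction energy in electronic energy between the minima at the two ends of the path at B3LYP-D3(BJ)/def2-SVP in the gas phase that comes to 16.2 kcal/mol. The two sides come to a reaction energy in electronic energy between the separate, relaxed molecules of the two sides at ωB97M-V/def2-TZVP//B3LYP-D3(BJ)/def2-SVP in the gas phase that comes to 9.9 kcal/mol. The blind forecast of 8.0 kcal/mol for the reaction energy in electronic energy between the separate, relaxed molecules of the two sides at ωB97M-V/def2-TZVP//B3LYP-D3(BJ)/def2-SVP in the gas phase lies 1.9 kcal/mol under the calculated value and counts as a hit.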